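`N[C:4](O)([C:9](=O)O)[C:7](N)=[CH2:8]`

The C9-C4 bond of the starting molecule, `C=C(N)C(N)(O)C(=O)O`, holds a carboxyl group on a carbon that bears no hydrogen. Written with labels, the structure is `N[C:4](O)([C:9](=O)[OH:1])[C:7](N)=[CH2:8]`. C4 has four substituents: an amino group, a hydroxyl group, the carboxyl carbon C9 and the vinylic carbon C7. C7 bears an amino group of its own and is doubly bonded to the terminal methylene carbon C8. C4, C7 and C8 make up a three-carbon unit. C9 is attached at one end of it and has no bond to the carbon at the opposite end.

What does the opening step do to this unit? In the calculation, in step 1 C8-C9 forms and C9-C4 breaks. The molecule that results is `N/C(O)=C(\N)CC(=O)O`, with labels `N/[C:4](O)=[C:7](\N)[CH2:8][C:9](=O)[OH:1]`. Read off the drawing, the carboxyl group sits on C8, and C8 is a methylene carbon placed between C7 and C9. The C8-C7 bond drops to a single bond, and the C4-C7 bond rises to a double bond. C4 keeps its amino and hydroxyl groups, and each carbon of the new double bond bears an amino group. The reacting atoms C4, C7, C8 and C9 form a ring of four atoms at the transition state.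

How high does that transition state stand? At B3LYP-D3/TZVP in the gas phase, all energies are electronic energies, without zero-point or thermal corrections; a barrier counts from the molecule before its step, optimised on its own. A trained classifier tied each saddle point to its reaction in the RGD1 data set, which reports no path followed from any of them at a DFT level; the energies, at B3LYP-D3/TZVP, are the set's own; bond orders and charges are ours, at B3LYP-D3(BJ)/def2-SVP on its geometries. The data set lists step 1 in the opposite direction: there the side told here as the reactant is listed as the product, and the barrier told here is counted from the data set's own energies of the saddle point and of that side. For the shift of the carboxyl group the computed result is a barrier of 45.1 kcal/mol for step 1. It comes with a reaction energy of -8.6 kcal/mol for step 1.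

How is C9 held between its two partners at the saddle point? For the measures used here, the bond orders are of Wiberg's kind, in the IAO basis and the charges are IAO charges, at B3LYP-D3(BJ)/def2-SVP on the data set's geometries. The optimised structure has C9-C4 at 1.68 Å and C8-C9 at 1.69 Å at the saddle point of step 1. In bond order it shows C9-C4 with a bond order of 0.72 and C8-C9 with a bond order of 0.74. The two bonds of the three-carbon unit come out as C8-C7 with a bond order of 1.08 and C4-C7 with a bond order of 0.97.

An atom keeps its label through the whole chain. Among like atoms of a molecule, which one carries a label on is our convention, no finding.

The second step takes up `N/[C:4](O)=[C:7](\N)[CH2:8][C:9](=O)[OH:1]`. Here C9 is bonded to C8, to its carbonyl oxygen and to the hydroxyl oxygen O1. C7 stands one atom away from C9, across C8, and C4 is the partner of C7 in the double bond. Which of these atoms does the second step join, and which does it part? In step 2 C9-C7 and C4-O1 form and C9-O1 breaks. The product is `NC(O)(O)C1(N)CC1=O`, with labels `N[C:4](O)([OH:1])[C:7]1(N)[C:9](=O)[CH2:8]1`. A three-membered ring has closed, made of C7, C8 and C9, and C9 is its carbonyl carbon, so the ring is a cyclopropanone. In the product O1 is bonded to C4 and not to C9. C4 bears two hydroxyl groups and one amino group. The C4-C7 bond drops to a single bond. C7 is a ring carbon without hydrogen, bonded to C4, C8, C9 and its amino group. The reacting atoms C4, C7, C9 and O1 form a ring of four atoms at the transition state.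

What does this exchange cost? The computed answer is a barrier of 78.6 kcal/mol for step 2. Between its two sides stands a reaction energy of 42.6 kcal/mol for step 2. The way back has a reverse barrier of 36.0 kcal/mol for step 2. The geometry found has C9-C7 at 1.58 Å and C4-O1 at 1.97 Å and C9-O1 at 1.80 Å at the saddle point of step 2. In bond order the three appear as C9-C7 with a bond order of 0.73, C4-O1 with a bond order of 0.34 and C9-O1 with a bond order of 0.45. The fourth side of the ring is C4-C7 with a bond order of 1.02.

From the first structure to the last, by the labels: C8-C9, C9-C7 and C4-O1 are there at the end and were not at the start; C9-C4 and C9-O1 were there at the start and are not at the end.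

With the third structure reached, what does the energy profile of this chain of steps look like as a whole? The numbers do not say that a molecule would take this road: the data set holds each step as an entry of its own, and the joining is ours: one entry's product is the next entry's reactant, and its energies in the two entries agree within 0.05 kcal/mol. Among the heights there is the saddle point of step 1 lying 45.1 kcal/mol above the starting molecule. Next comes the product of step 1 lying 8.6 kcal/mol below the starting molecule. For that side, from the product of step 1 it is 53.7 kcal/mol back over step 1's saddle point and 78.6 kcal/mol on over step 2's: the way back is the lower one. On the cyclopropanone: the end of this chain lies 34.0 kcal/mol above the starting molecule. On the two saddle points: the saddle point of step 2, 70.0 kcal/mol above the starting molecule, is the highest point of this chain. On the two steps set against each other: judged by electronic energy, step 2 is the slowest step of this chain: its barrier, 78.6 kcal/mol, is the largest, and it is also the largest rise to any later saddle point. The bookkeeping behind that height is this: the product of step 1 lies 8.6 kcal/mol below the starting molecule; step 2's barrier is 78.6 kcal/mol; so its saddle point lies 70.0 kcal/mol above the starting molecule.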